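`C[Si](C)(C)[C:8](=[CH:4]/[CH:6]=[CH2:5])/[CH:11]=[CH:7]\[CH3:2]`

The trimethylsilyl group sits on C8, the central carbon of an open chain that runs C5, C6, C4, C8, C11, C7, C2. Neither reacting carbon carries it: C2 is the methyl end of the chain, C5 is its methylene end, and the silicon-bearing carbon lies three bonds from each. The neighbours of these two ends, C7 and C6, each carry one hydrogen. The reaction `C[Si](C)(C)[C:8](=[CH:4]/[CH:6]=[CH2:5])/[CH:11]=[CH:7]\[CH3:2]>>C[Si](C)(C)[C:8](/[CH:4]=[CH:6]\[CH3:5])=[CH:11]/[CH:7]=[CH2:2]` moves H2 from one end of the chain to the other. The H2-C2 bond breaks and the H2-C5 bond forms. C2-C7, C11-C8 and C4-C6 each rise to a double bond, while C7-C11, C8-C4 and C6-C5 each drop to a single bond. The bond from silicon to C8 stays in place. Drawn without labels, the product is the same structure as the reactant, `C=C/C=C(\C=C/C)[Si](C)(C)C`.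

How high is the barrier of this hydrogen transfer? Which value does it take in each kind of energy, and where does the count begin? Energies are given in electronic energy at ωB97M-V/def2-TZVP//B3LYP-D3(BJ)/def2-SVP in the gas phase, unless something else is named, and a barrier is counted from the reactant at its lowest located minimum. On this footing the hydrogen transfer has a 29.7 kcal/mol barrier in electronic energy above the reactant at its lowest located minimum at ωB97M-V/def2-TZVP//B3LYP-D3(BJ)/def2-SVP in the gas phase. The first correction brings a 27.5 kcal/mol barrier in electronic energy with zero-point energy above the reactant at its lowest located minimum at ωB97M-V/def2-TZVP//B3LYP-D3(BJ)/def2-SVP in the gas phase. Enthalpy is the next kind of energy: going from electronic energy to enthalpy at B3LYP-D3(BJ)/def2-SVP in the gas phase lowers the barrier, counted from the reactant at its lowest located minimum, by 3.2 kcal/mol. The transfer then has a 26.5 kcal/mol barrier in enthalpy above the reactant at its lowest located minimum at ωB97M-V/def2-TZVP//B3LYP-D3(BJ)/def2-SVP in the gas phase. Free energy comes next, with a 29.1 kcal/mol barrier in free energy (harmonic, 1 atm) above the reactant at its lowest located minimum at ωB97M-V/def2-TZVP//B3LYP-D3(BJ)/def2-SVP in the gas phase. Going from electronic energy to free energy (harmonic, 1 atm) at B3LYP-D3(BJ)/def2-SVP in the gas phase moves the barrier, counted from the reactant at its lowest located minimum, by 0.6 kcal/mol, which counts as about the same. A second treatment of the vibrations gives a 28.7 kcal/mol barrier in free energy (low modes after Grimme, 1 atm) above the reactant at its lowest located minimum at ωB97M-V/def2-TZVP//B3LYP-D3(BJ)/def2-SVP in the gas phase. A standard state is the reference concentration of a dissolved species to which its free energy is referred. On that reference the transfer has a 28.7 kcal/mol barrier in free energy (low modes after Grimme, 1 M) above the reactant at its lowest located minimum at ωB97M-V/def2-TZVP//B3LYP-D3(BJ)/def2-SVP in the gas phase, and the harmonic treatment gives a 29.1 kcal/mol barrier in free energy (harmonic, 1 M) above the reactant at its lowest located minimum at ωB97M-V/def2-TZVP//B3LYP-D3(BJ)/def2-SVP in the gas phase. Where else can the count begin? A second starting point gives the transfer a 25.0 kcal/mol barrier in electronic energy above the minimum at the reactant end of the path at ωB97M-V/def2-TZVP//B3LYP-D3(BJ)/def2-SVP in the gas phase.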